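What the forecaster could see were the two drawn reactants, the drawn product, the list of bonds that change, and the method by which the answer was to be obtained. What it could not see was any energy, any distance or any bond order. The reactants are `C[Si](C)(C)C=[N+]=[N-]` and `N#CC#CC#N`, and the product is `C[Si](C)(C)[C@H]1N=NC(C#N)=C1C#N`, a five-membered ring. In the labelled form the reaction is `C[Si](C)(C)[CH:4]=[N+:6]=[N-:9].N#C[C:8]#[C:1]C#N>>C[Si](C)(C)[C@H:4]1[N:6]=[N:9][C:1](C#N)=[C:8]1C#N`. To name the two molecules, partner A is `C[Si](C)(C)[CH:4]=[N+:6]=[N-:9]`, which bears C4, N6 and N9, and partner B is `N#C[C:8]#[C:1]C#N`, which bears C1 and C8. Partner A has a trimethylsilyl group on C4, and N6 stands between C4 and N9. Partner B has a cyano group on C1 and another on C8, and its two ends are drawn alike. C4-C8 forms and N9-C1 forms, and with them the ring is closed.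

From these structures the forecaster reasoned that the two cyano groups would make partner B a strong acceptor of electrons. It reasoned that the silyl group should push up the highest filled orbital of partner A. The leading interaction was expected to run from that filled orbital into the empty orbital of partner B, across a small gap. The forecaster concluded that the electronic barrier should be low for a cycloaddition, although it expected the bending of both partners to cost something. It thought that bringing two molecules into one would add a penalty in free energy on top of that.

On the geometry, the forecaster argued that C4 would carry the largest share of the filled orbital of partner A. Since partner B is symmetric, it expected the bond from C4 to be the shorter of the two new contacts at the saddle point. The forecaster thought that the silyl group might press against the neighbouring cyano group and stretch that contact slightly, but it expected the electronic preference to decide. Both contacts were expected to be long against their final values. The forecaster reasoned that the reaction should release much free energy, and it concluded that the saddle point would therefore come early.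

The optimised saddle point, in which the reacting atoms form a ring of five, can be taken one contact at a time. On the carbon-carbon side it has a C4-C8 distance of 2.17 Å at the transition state, against a C4-C8 distance of 1.47 Å at the product end of the path. The blind forecast of 2.20 Å for C4-C8 at the transition state was 0.03 Å too long, which counts as a hit. On the nitrogen side the same structure has an N9-C1 distance of 2.38 Å, and the path ends with an N9-C1 distance of 1.40 Å at the product end of the path. For this second contact, the blind forecast of 2.50 Å for N9-C1 at the transition state was 0.12 Å too long, which counts as a hit.

How far the electrons have moved at that geometry is a separate question, and it needs a convention: by bond order is meant the Wiberg bond order in the IAO basis, by charge the IAO charge, at B3LYP-D3(BJ)/def2-SVP. In these terms C4-C8 stands at 31% of its change in bond order at the transition state, and N9-C1 stands at 18% of its change in bond order. Over the pair, the two forming bonds have made 24% of their change in bond order on average. As to where the saddle point lies on the path, the blind forecast that the transition state would be early holds: the transition state is early.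

The energies remain, and they too need a convention: barriers are counted from the separated molecules; unless something else is named they are given in free energy (harmonic, 1 atm), in the gas phase, at ωB97M-V/def2-TZVP//B3LYP-D3(BJ)/def2-SVP. The frontier orbitals come before them: the gap from the HOMO of partner B to the LUMO of partner A at B3LYP-D3(BJ)/def2-SVP, 8.0 eV, is larger than the gap from the HOMO of partner A to the LUMO of partner B at B3LYP-D3(BJ)/def2-SVP, 2.6 eV. The cost of bending is shared between the molecules, in that the electronic distortion energy of partner A at B3LYP-D3(BJ)/def2-SVP in the gas phase, 14.8 kcal/mol, and that of partner B, 13.9 kcal/mol, are about the same. Set against this cost is an electronic interaction energy of -25.2 kcal/mol between the two distorted partners at the transition state at B3LYP-D3(BJ)/def2-SVP in the gas phase. What is left at the level of the geometry is a barrier of 3.4 kcal/mol in electronic energy above the separated molecules at B3LYP-D3(BJ)/def2-SVP in the gas phase. For the whole reaction the calculation gives a reaction energy of -45.9 kcal/mol in free energy (harmonic, 1 atm) between the separate, relaxed molecules of the two sides at ωB97M-V/def2-TZVP//B3LYP-D3(BJ)/def2-SVP in the gas phase. The climb to the saddle point comes out as a barrier of 18.9 kcal/mol in free energy (harmonic, 1 atm) above the separated molecules at ωB97M-V/def2-TZVP//B3LYP-D3(BJ)/def2-SVP in the gas phase. On that quantity, the blind forecast of 17.0 kcal/mol for the barrier in free energy (harmonic, 1 atm) above the separated molecules at ωB97M-V/def2-TZVP//B3LYP-D3(BJ)/def2-SVP in the gas phase was 1.9 kcal/mol too low, which counts as a hit.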